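How far along its path does the saddle point of this step lie, and does this step go with the others of its kind?

Let us start from the groups on the reacting atoms, as the drawing has them: `C/[CH:9]=[O+:7]/[O-:3].CO/[CH:8]=[CH:1]/[N+](=O)[O-]>>CO[C@@H:8]1[C@H:9](C)[O:7][O:3][C@H:1]1[N+](=O)[O-]`. On the left stands `C/[CH:9]=[O+:7]/[O-:3]`. Its carbon C9 carries a methyl group and one hydrogen and is drawn with a double bond to O7, which bears the formal positive charge. O7 is singly bonded to O3, which bears the formal negative charge. Beside it stands `CO/[CH:8]=[CH:1]/[N+](=O)[O-]`. Each of its two alkene carbons carries one hydrogen and one further group: C8 has the methoxy group, attached through its oxygen, and C1 has the nitro group, attached through its nitrogen. On the right stands `CO[C@@H:8]1[C@H:9](C)[O:7][O:3][C@H:1]1[N+](=O)[O-]`.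

The step drawn here, read from left to right, is a 1,3-dipolar cycloaddition of a carbonyl oxide to an alkene.

Now compare the two sides atom by atom. Two bonds form. C9-C8 joins the methyl-bearing carbon of the carbonyl oxide to the methoxy-bearing carbon of the alkene. O3-C1 joins the negatively charged end oxygen to the nitro-bearing carbon. The drawing has no bond coming apart completely; two double bonds change instead. C9-O7 drops to a single bond, and C8-C1 drops to a single bond. The formal charges on O7 and O3 are gone from the right-hand side, while the link between these two oxygens remains. The ring of the product has five members, which run C9, O7, O3, C1, C8 and back to C9. In that ring, C9 with its methyl group stands next to C8 with its methoxy group, and C1 with its nitro group stands between C8 and O3. Each of these three carbons still has its one hydrogen.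

The path was traced from a saddle point of exo shape, with the nitro group as the reference group, down to both ends. What remains to be asked is how much of C9-C8 and of O3-C1 exists at that saddle point.

A bond's progress is the share made of its change in Wiberg bond order from end to end of the path; the energies, electronic, in the gas phase, at B3LYP-D3(BJ)/def2-SVP, count from the complex of the two partners. The step has a barrier of 12.8 kcal/mol and a reaction energy of -37.6 kcal/mol. At the saddle point C9-C8 measures 2.17 Å (bond order 0.33) and O3-C1 measures 2.17 Å (bond order 0.28). On the mean the two forming bonds have come 30% of their way at the saddle point; the 105 steps of its class computed alike show a median of 21%, eight of ten between 18% and 28%: this step lies over the upper end of that span. These steps split at their median reaction energy, -52.4 kcal/mol: the more downhill half has its saddle points at a median of 20%, the other half at 25%: in this class the bonds have come less far at the saddle points of the more downhill steps; this step is of the less downhill half. From class to class: of the 167 classes computed alike, the third whose median reaction energies are the most downhill (-107.9 kcal/mol to -35.0 kcal/mol) has its classes' saddle points at a median of 26%, the middle third 39%, the third at the uphill end (-7.8 kcal/mol to +38.4 kcal/mol) 51%; this step's class, at -52.4 kcal/mol, is of the first third; for related steps textbooks know this direction, the more downhill the earlier the saddle point, as the Hammond postulate. In this step's class the bonds have come within 7 points of the class's median in eight of ten or more of the steps: so much to allow for on a next step of the class; less far the more downhill that next step is.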